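The two molecules as drawn are acetic acid and isobutene: a carboxylic acid with a methyl group on its carbonyl carbon, and an alkene with two methyl groups on one end and a methylene group on the other. The whole step is `C[C:6](O)=[O:2].C[C:7](C)=[CH2:1]>>C[C:6]1(O)[O:2][C:7](C)(C)[CH2:1]1`. The product is an oxetane, a ring with one oxygen and three carbons. Two bonds form, C6-C1 and O2-C7. Where the path begins, the two partners lie side by side in one complex.

The IAO charges on the labelled atoms, at B3LYP-D3(BJ)/def2-SVP, in e, each at the reactant end of the path, at the transition state and at the product end: C1 -0.33, -0.42, -0.30; C7 0.05, 0.28, 0.25; O2 -0.47, -0.65, -0.46; C6 0.54, 0.53, 0.42. O2 is the carbonyl oxygen of the acid, the atom that ends up as the ring oxygen, and of the three places it is at the transition state that O2 is most negative: by 0.18 e against the reactant end of the path, by 0.19 e against the product end. C7 is the alkene carbon that carries the two methyl groups, and among the labelled atoms C7 has become more positive by 0.23 e on the way to the transition state, more than any other.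

Once more in the order reactant end of the path, transition state, product end, the bonds that change have these Wiberg orders (IAO basis, at B3LYP-D3(BJ)/def2-SVP): C6-C1 0.00, 0.48, 0.96; O2-C7 0.00, 0.24, 0.91; C7-C1 1.90, 1.23, 0.98; C6-O2 1.77, 1.21, 0.91. C6-C1 joins the carbonyl carbon to the methylene end of the alkene, and O2-C7 joins the carbonyl oxygen to the carbon with the two methyl groups; among the bonds that form or break the one furthest along at the transition state is C6-C1, which forms, at 50% of its change in bond order; the one least far along is O2-C7, which forms, at 27%. Over the bonds that form or break (C6-C1 and O2-C7), and not over those that only change their order, the synchronicity at the transition state comes to 0.70; at 1 all of them would have gone through the same share of their change in bond order. Added up over the changing bonds that end at one atom, the Wiberg orders at the reactant end of the path, at the transition state and at the product end come to: O2 (O2-C7 and C6-O2): 1.77, 1.45, 1.82, lowest at the transition state; C7 (O2-C7 and C7-C1): 1.90, 1.47, 1.89, lowest at the transition state. Where a labelled atom with two or more changing bonds is more negative at the transition state than at either end of the path, the sum of these bonds' orders is lowest at the transition state, by 0.10 or more against both ends, in 95 of every 100 such atoms in the steps computed for this set as this one was, neither lowest nor highest by that much in 5, and highest in 0; O2 belongs to the 95 with the lowest sum at the transition state. For the ring of four reacting atoms at the transition state, the calculation gives a barrier of 53.9 kcal/mol in electronic energy above the separated molecules at ωB97M-V/def2-TZVP//B3LYP-D3(BJ)/def2-SVP in the gas phase.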